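`C[Si](C)(C)[N:1]=[N+:6]=[N-:4].COC(=O)OC[C:7]#[CH:5]`

Question: across five members of one ring-forming reaction between a silyl azide and a terminal alkyne, how high is the barrier, and which other quantity changes along with it?

The one position that varies is the group on the methylene carbon bonded to C7 of the alkyne, and five groups are tried there: methoxycarbonyloxy, methoxymethyl, 3-furyl, ethoxy and trifluoromethoxy. The methoxycarbonyloxy member, drawn with its reacting atoms numbered, is `C[Si](C)(C)[N:1]=[N+:6]=[N-:4].COC(=O)OC[C:7]#[CH:5]>>COC(=O)OC[c:7]1[n:4][n:6][n:1]([Si](C)(C)C)[cH:5]1`. The azide `C[Si](C)(C)N=[N+]=[N-]` is common to all five, and the four other alkynes are `C#CCCOC` for methoxymethyl, `C#CCc1ccoc1` for 3-furyl, `C#CCOCC` for ethoxy and `C#CCOC(F)(F)F` for trifluoromethoxy.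

What all five share can be read straight off these drawings. N1, the azide nitrogen that carries the trimethylsilyl group, bonds to C5, the alkyne carbon that carries hydrogen. N4, the terminal azide nitrogen, bonds to C7, the alkyne carbon that carries the side chain. So N1-C5 forms and N4-C7 forms, and no bond is drawn as breaking. As drawn, N6 bears a positive and N4 a negative formal charge, and the product ring carries neither. The reacting atoms N1, N6, N4, C7 and C5 form a ring of five atoms at the transition state. The product is a triazole with the silyl group on N1, hydrogen on C5 and the side chain on C7.

The varied group takes no part in this ring: one methylene carbon stands between it and C7 in all five members. As drawn, the members fall into two groups by the atom bonded to that methylene carbon. In methoxycarbonyloxy, ethoxy and trifluoromethoxy it is an oxygen, and that oxygen bears a carbonyl carbon, an ethyl group or a carbon with three fluorines, in that order. In methoxymethyl and 3-furyl it is a carbon: a second methylene bearing a methoxy oxygen in the one case, a carbon of the furan ring in the other.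

Two things are open. How high is the barrier in each member? And what changes from member to member along with it?

For the energies, unless something else is named, barriers are counted from the complex of the two partners and given in electronic energy, in the gas phase, at ωB97M-V/def2-TZVP//B3LYP-D3(BJ)/def2-SVP. In the calculation, in rising order of the barrier in electronic energy above the complex of the two partners at ωB97M-V/def2-TZVP//B3LYP-D3(BJ)/def2-SVP in the gas phase: the trifluoromethoxy member, 22.9 kcal/mol; the ethoxy member, 24.7 kcal/mol; the methoxycarbonyloxy member, 26.3 kcal/mol, and the methoxymethyl member, 26.6 kcal/mol, about the same; the 3-furyl member, 28.2 kcal/mol. The five values cover a range of 5.3 kcal/mol between the lowest and the highest value of the barrier in electronic energy above the complex of the two partners at ωB97M-V/def2-TZVP//B3LYP-D3(BJ)/def2-SVP in the gas phase in the series.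

The first thing to hold beside the barrier is the transition state itself. By bond order is meant the Wiberg bond order in the IAO basis, at B3LYP-D3(BJ)/def2-SVP. How far have the two forming bonds come there? The transition state is early in all five members. N1-C5 has covered 25% of the way to its product bond order at the transition state of the trifluoromethoxy member, and N4-C7 has covered 22% of the way to its product bond order. N1-C5 and N4-C7 are about equally far along at the transition state of the trifluoromethoxy member. Turning to the 3-furyl member, N1-C5 has covered 24% of the way to its product bond order at the transition state of the 3-furyl member, and N4-C7 has covered 23% of the way to its product bond order. At the transition state of the 3-furyl member, N1-C5 and N4-C7 are about equally far along.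

How evenly do the two bonds change in each member? The calculation reports a synchronicity of 0.93 at the transition state of the trifluoromethoxy member and a synchronicity of 0.93 at the transition state of the methoxycarbonyloxy member. Next stand a synchronicity of 0.97 at the transition state of the methoxymethyl member and a synchronicity of 0.97 at the transition state of the ethoxy member, with a synchronicity of 0.98 at the transition state of the 3-furyl member.

One length can be read in the same way, that of the bond that forms at C5. The optimised structures have an N1-C5 distance of 2.12 Å at the transition state of the trifluoromethoxy member and an N1-C5 distance of 2.12 Å at the transition state of the methoxycarbonyloxy member. Beside them stand an N1-C5 distance of 2.14 Å at the transition state of the methoxymethyl member and an N1-C5 distance of 2.14 Å at the transition state of the ethoxy member, with an N1-C5 distance of 2.16 Å at the transition state of the 3-furyl member.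

What remains is the energy between the two ends of the path. As computed, in rising order of the reaction energy in electronic energy between the minima at the two ends of the path at ωB97M-V/def2-TZVP//B3LYP-D3(BJ)/def2-SVP in the gas phase: the trifluoromethoxy member, -66.4 kcal/mol; the ethoxy member, -64.9 kcal/mol; the methoxymethyl member, -62.9 kcal/mol, and the methoxycarbonyloxy member, -62.8 kcal/mol, and the 3-furyl member, -62.6 kcal/mol, about the same. Does the reaction energy go along with the barrier in these five members? Among the five members, in every pair that differs in both, the lower barrier in electronic energy above the complex of the two partners at ωB97M-V/def2-TZVP//B3LYP-D3(BJ)/def2-SVP in the gas phase goes with the lower reaction energy between the minima at the two ends of the path; in two further pairs the barrier differs though the reaction energy does not.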